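A: Look at the bonds in this drawing: `c1cc(n(CC)n1)Oc1c(ncc(C[C@H]2C[C@](C)([OH:5])C2)c1)NC(=O)NC.c1c(cc[n+:2]([C:1](=O)C)c1)N(C)C.C(C([O-:6])=O)(C)C>>O=C(NC)Nc1c(Oc2ccnn2CC)cc(C[C@H]2C[C@@]([O:5][C:1](=O)C)(C)C2)cn1.O=C(C(C)C)[OH:6].CN(c1cc[n:2]cc1)C`. O5-C1 and H5-O6 form; C1-N2 and O5-H5 break.

B: Name the step.

A: As drawn, the step is an acyl transfer from an acyl pyridinium ion to an alcohol, with a carboxylate taking the proton.

B: What sits on these atoms?

A: C1 carries a methyl group and a carbonyl oxygen, and it is bonded to N2, the ring nitrogen of the acetyl dimethylaminopyridinium. N2 bears the formal positive charge. The dimethylamino group stands para to N2.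

B: And the alcohol?

A: O5 sits on a ring carbon of the substrate, and that carbon also bears a methyl group, so the alcohol is tertiary. That ring has four members. O6 carries the formal negative charge of the isobutyrate.

B: What is open, then?

A: At the saddle point, does H5 stand closer to O5 or to O6? How long are O5-C1 and C1-N2 there? What is the barrier?

B: Give me the reactant side for scale.

A: The calculation finds C1-N2 at 1.47 Å at the reactant end and O5-H5 measuring 0.99 Å at the start of the path.

B: And the transition state?

A: The optimised structure shows O5-C1 measuring 1.87 Å and H5-O6 at 1.25 Å and C1-N2 at 1.55 Å and O5-H5 at 1.17 Å at the transition state.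

B: What else describes these bonds there?

A: Wiberg bond orders stem from GFN2-xTB.

B: The new bonds?

A: They show an O5-C1 bond order of 0.38 at the saddle and an H5-O6 bond order of 0.38.

B: The old ones?

A: They show a C1-N2 bond order of 0.78 and an O5-H5 bond order of 0.45.

B: How high is the barrier?

A: Here energies are gas-phase electronic energy, measured from the starting minimum; at the start of the path the molecules form one complex. A neural network potential named OrbMol v2 provided both geometries and energies. The potential mimics ωB97M-V with def2-TZVPD. Every electronic energy includes a correction from a small network taught on similar steps at the potential's target DFT level. The computation yields a barrier of 16.3 kcal/mol. The start is one located arrangement of the partners, in one conformer, which need not be the lowest.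

B: And the products?

A: They come with a -10.4 kcal/mol reaction energy between the two end minima, where the products lie together as one complex. Zero-point energy is left out of the electronic energies, and a hydrogen moves in this step. At the end of this path the pyridine has left the carbon; a shallow tetrahedral adduct on the way is not ruled out at the reference level.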